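What has to be made and broken in `Cl[C:8](=[CH2:4])/[CH:9]=[CH:7]\[CH:2]=[CH:1]/[CH2:11]c1ccccc1>>Cl/[C:8]([CH3:4])=[CH:9]/[CH:7]=[CH:2]\[CH:1]=[CH:11]\c1ccccc1`? H11-C11 breaks and H11-C4 forms. C11 carries the phenyl ring; C4 is the methylene end, bound to C8, which bears the chlorine. C4 and C11 are the ends of a seven-carbon chain holding three double bonds, and the drawing relocates them: C8-C4 drops to a single bond, C9-C8 rises to a double bond, C7-C9 drops to a single bond, C2-C7 rises to a double bond, C1-C2 drops to a single bond, and C11-C1 rises to a double bond.

As drawn, from left to right, this step is a [1,7]-sigmatropic hydrogen shift.

The saddle point and the minima on both sides were optimised at B3LYP-D3(BJ)/def2-SVP; every other level here is a single point on those geometries. So what has to be known? How high is the barrier to carrying H11 across the chain? What figure does each other level put on it? What does the dispersion term contribute?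

Unless something else is named, an energy here is an electronic energy at B3LYP-D3(BJ)/def2-SVP in the gas phase, and a barrier is counted from the reactant at its lowest located minimum. On that footing, the step has to pass a 15.0 kcal/mol barrier in electronic energy above the reactant at its lowest located minimum at B3LYP-D3(BJ)/def2-SVP in the gas phase. Which figure belongs to B3LYP/def2-SVP? That single point gives a 17.3 kcal/mol barrier in electronic energy above the reactant at its lowest located minimum at B3LYP/def2-SVP//B3LYP-D3(BJ)/def2-SVP in the gas phase. The third level brings a 13.1 kcal/mol barrier in electronic energy above the reactant at its lowest located minimum at PBE0-D3(BJ)/def2-SVP//B3LYP-D3(BJ)/def2-SVP in the gas phase.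

A barrier leaves open what lies between the two ends of the step. For that question, the calculation holds a reaction energy of -12.2 kcal/mol in electronic energy between the separate, relaxed molecules of the two sides at B3LYP-D3(BJ)/def2-SVP in the gas phase. The second level brings a reaction energy of -13.5 kcal/mol in electronic energy between the separate, relaxed molecules of the two sides at B3LYP/def2-SVP//B3LYP-D3(BJ)/def2-SVP in the gas phase. The third level brings a reaction energy of -12.3 kcal/mol in electronic energy between the separate, relaxed molecules of the two sides at PBE0-D3(BJ)/def2-SVP//B3LYP-D3(BJ)/def2-SVP in the gas phase.

Now the barrier once more, level by level: what does the dispersion term contribute? At B3LYP-D3(BJ)/def2-SVP, in electronic energy, the D3(BJ) dispersion term lowers the barrier, counted from the reactant at its lowest located minimum, by 2.3 kcal/mol. And what separates the third level from the geometry's own? Set against B3LYP-D3(BJ)/def2-SVP, PBE0-D3(BJ)/def2-SVP//B3LYP-D3(BJ)/def2-SVP lowers the barrier, counted from the reactant at its lowest located minimum, by 1.9 kcal/mol, both in electronic energy in the gas phase.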